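`C/[CH:6]=[CH:5]/[CH:7]=[CH:2]/C.Fc1cc(F)cc([CH:9]=[O:8])c1`

Student: How much does the barrier of this step depend on the level of theory?

Tutor: Begin with the bonds. The two to be made are C6-C9 and C2-O8, in the step `C/[CH:6]=[CH:5]/[CH:7]=[CH:2]/C.Fc1cc(F)cc([CH:9]=[O:8])c1>>C[C@H:6]1[CH:5]=[CH:7][C@@H:2](C)[O:8][C@@H:9]1c1cc(F)cc(F)c1`. Three bonds drop to a single bond: C6-C5, C7-C2 and C9-O8. C5-C7, the single bond between the two double bonds of the chain, rises to a double bond. The step drawn here, read from left to right, is a hetero-Diels-Alder reaction of a diene with a heterodienophile.

Now read the partners. C6 and C2 are the end carbons of the chain, and each carries a methyl group. C9 is the carbonyl carbon with the difluorophenyl ring on it, and O8 is its oxygen. C6 joins C9 and C2 joins O8, so a ring closes through C6, C5, C7, C2, O8 and C9, six atoms in the drawn product.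

At the saddle point the reacting atoms form a ring of six atoms, and the transition state is exo. That saddle point and the minima on both sides were optimised at B3LYP-D3(BJ)/def2-SVP. Every other level here is a single point on those geometries.

Your question now has a sharper form. What does each single point do to the barrier? How high is the barrier at each level? And what is the reaction energy at each?

One convention comes before any number. Here the level is B3LYP-D3(BJ)/def2-SVP in the gas phase, energies are told in electronic energy and a barrier is measured from the separated molecules, save where something else is named.

Take the shifts now, and the barriers after them. Going from B3LYP-D3(BJ)/def2-SVP to M06-2X/6-311+G(d,p)//B3LYP-D3(BJ)/def2-SVP, in electronic energy in the gas phase, raises the barrier, counted from the separated molecules, by 3.1 kcal/mol. For the other single point, going from B3LYP-D3(BJ)/def2-SVP to ωB97X-D/def2-SVP//B3LYP-D3(BJ)/def2-SVP, in electronic energy in the gas phase, raises the barrier, counted from the separated molecules, by 3.4 kcal/mol.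

Here are the barriers themselves, beginning with the level of the geometry. The step has an 18.2 kcal/mol barrier in electronic energy above the separated molecules at B3LYP-D3(BJ)/def2-SVP in the gas phase. The first single point yields a 21.3 kcal/mol barrier in electronic energy above the separated molecules at M06-2X/6-311+G(d,p)//B3LYP-D3(BJ)/def2-SVP in the gas phase. The second yields a 21.6 kcal/mol barrier in electronic energy above the separated molecules at ωB97X-D/def2-SVP//B3LYP-D3(BJ)/def2-SVP in the gas phase.

Now turn to the two ends of the path, the product against the starting molecules. The step comes with a -21.4 kcal/mol reaction energy in electronic energy between the separate, relaxed molecules of the two sides at B3LYP-D3(BJ)/def2-SVP in the gas phase. The first single point yields a -26.0 kcal/mol reaction energy in electronic energy between the separate, relaxed molecules of the two sides at M06-2X/6-311+G(d,p)//B3LYP-D3(BJ)/def2-SVP in the gas phase. The second yields a -28.1 kcal/mol reaction energy in electronic energy between the separate, relaxed molecules of the two sides at ωB97X-D/def2-SVP//B3LYP-D3(BJ)/def2-SVP in the gas phase.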